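Which bonds have to be made and broken in `CO[B:7](OC)[CH2:5][CH:8]=[CH2:1].[CH2:4]=[O:3]>>CO[B:7](OC)[O:3][CH2:4][CH2:1][CH:8]=[CH2:5]`, and what are the molecules on its two sides?

The step drawn here, read from left to right, is an allylboration of an aldehyde.

Two bonds have to be made, C1-C4 and B7-O3, and one has to be broken, C5-B7. Two molecules stand on the left. One is `[CH2:1]=[CH:8][CH2:5][B:7](OC)OC`, dimethyl allylboronate: B7 carries two methoxy groups and an allyl chain, which is bound to boron through its methylene carbon C5 and runs on through C8 to the methylene end C1, with the double bond between C8 and C1. The other is `[CH2:4]=[O:3]`, formaldehyde, in which C4 carries two hydrogens and is double-bonded to O3; C4 has no carbon substituent. One molecule stands on the right, `[CH2:5]=[CH:8][CH2:1][CH2:4][O:3][B:7](OC)OC`, dimethyl butenyl borate. The new bond C1-C4 joins the methylene end of the allyl chain to the carbon of the formaldehyde, and the new bond B7-O3 joins its oxygen to boron. O3-C4 drops to a single bond. C1-C8 drops to a single bond, and C8-C5 rises to a double bond, which makes C5 the methylene end of a chain of four carbons that starts at C4 on O3. With C5-B7 lost, B7 is bound to three oxygens, and O3 is the new one of these.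

Both reaction energies are differences between the separate, relaxed molecules of the two sides, product side less reactant side; in this class two molecules become one; geometries, harmonic frequencies and energies are all computed at B3LYP-D3(BJ)/def2-SVP in the gas phase; 298.15 K, every species an ideal gas at 1 atm. In electronic energy the reaction energy is -51.3 kcal/mol, in free energy -35.1 kcal/mol: this step's correction comes to +16.2 kcal/mol. Two molecules end as one, so free motion has turned into vibration: the entropy term alone comes to +12.4 kcal/mol; the rest of the correction, +3.8 kcal/mol, is zero-point energy and thermal enthalpy. Over 22,021 computed steps of every class in which two molecules become one (up to 28 non-hydrogen atoms), the middle one of the corrections is +18.1 kcal/mol; four in five stay between +16.1 kcal/mol and +19.7 kcal/mol; without a class to go by, the estimate is the electronic reaction energy plus 18.1 kcal/mol, give or take 2.0 kcal/mol. The margin is too narrow for some kinds of joining, though, whose correction is only about 15 kcal/mol. Set apart as this class, 98 counted steps show a median correction of +16.9 kcal/mol, with +15.9 kcal/mol to +18.5 kcal/mol for four in five; this step's own correction lies inside that range. The finer rule puts the reaction energy in free energy of a further step of the class at its electronic reaction energy plus 16.9 kcal/mol, margin 1.6 kcal/mol (how far that range reaches from its median); the two margins come from how far the corrections scatter; the error of the level itself is in neither. This step by the coarser rule: -33.2 kcal/mol, against -35.1 kcal/mol from the calculation, a gap of 1.9 kcal/mol, inside that rule's margin of 2.0 kcal/mol. The class's rule yields -51.3 kcal/mol plus 16.9 kcal/mol, that is -34.4 kcal/mol, and leaves 0.7 kcal/mol to the computed -35.1 kcal/mol: inside the class's margin of 1.6 kcal/mol; the nearer estimate is the class's.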